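The question is how high the barrier is when vinyl azide adds to four terminal alkynes that differ in one group near the triple bond, and what else changes from member to member.

The reaction as drawn for the acetyl(methyl)amino member is `C=C[N:6]=[N+:2]=[N-:3].CC(=O)N(C)C[C:4]#[CH:9]>>C=C[n:6]1[n:2][n:3][c:4](CN(C)C(C)=O)[cH:9]1`. On the azide `C=C[N:6]=[N+:2]=[N-:3]` the vinyl group sits on N6, N2 is the central nitrogen and N3 is the terminal one. On the alkyne the two reacting carbons are C9, which carries a hydrogen, and C4, which carries the chain. Two bonds form, N6-C9 and N3-C4, and none breaks as drawn. The product `C=Cn1cc(CN(C)C(C)=O)nn1` holds a five-membered ring of three nitrogens and two carbons, with the vinyl group on a ring nitrogen and the chain on a ring carbon.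

The azide is the same throughout, and the alkyne alone differs. In every member a methylene stands on C4, and the varied group is bonded to that methylene. In `C#CCN(C)C(C)=O` the acetyl(methyl)amino group is attached through its nitrogen. In `C#CCCOC(C)=O` the acetoxymethyl group is attached through its own methylene, and the ester oxygen stands behind that second carbon. In `C#CCc1ccoc1` and `C#CCc1cccnc1` the methylene is bonded directly to a ring carbon, of a five-membered furan ring in the 3-furyl member and of a six-membered pyridine ring in the 3-pyridyl member. As drawn, the members fall into two pairs: two carry a carbonyl group in an open chain, and two carry a ring. In all four the varied group stays outside the new ring.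

The forecaster reasoned that the group would act inductively on the electron density at C4. It reasoned that the ranking would rest on how much each group pulls density out of the alkyne. The forecaster judged that the acetyl(methyl)amino member would have the lowest barrier because its acylated nitrogen should be a respectable acceptor. The 3-pyridyl member should come next because its ring was thought to withdraw weakly through the methylene. The acetoxymethyl member should come third because its pull was expected to be damped along the saturated carbons. The 3-furyl member should have the highest barrier because the forecaster thought its ring a donor that would make C4 less electrophilic.

What follows is electronic energy at ωB97M-V/def2-TZVP on geometries from B3LYP-D3(BJ)/def2-SVP in the gas phase, with each barrier counted from the separated molecules, wherever nothing else is named.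

Now the sequence of barriers. The blind forecast that the barriers would rise in the order the acetyl(methyl)amino member, the 3-pyridyl member, the acetoxymethyl member and the 3-furyl member holds as far as the calculation tells them apart: in rising order of the barrier in electronic energy above the separated molecules at ωB97M-V/def2-TZVP//B3LYP-D3(BJ)/def2-SVP in the gas phase: the acetyl(methyl)amino member, 19.0 kcal/mol; the 3-furyl member, 20.4 kcal/mol, and the acetoxymethyl member, 20.6 kcal/mol, and the 3-pyridyl member, 20.7 kcal/mol, about the same. Over the four alkynes the calculation gives a range of 1.7 kcal/mol between the lowest and the highest value of the barrier in electronic energy above the separated molecules at ωB97M-V/def2-TZVP//B3LYP-D3(BJ)/def2-SVP in the gas phase in the series.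

The next quantity to set beside the barriers is the reaction energy. In the order of the structures above, the calculation arrives at a reaction energy of -76.5 kcal/mol in electronic energy between the separate, relaxed molecules of the two sides at ωB97M-V/def2-TZVP//B3LYP-D3(BJ)/def2-SVP in the gas phase for the acetyl(methyl)amino member. Next comes a reaction energy of -72.9 kcal/mol in electronic energy between the separate, relaxed molecules of the two sides at ωB97M-V/def2-TZVP//B3LYP-D3(BJ)/def2-SVP in the gas phase for the acetoxymethyl member. The ring pair opens with a reaction energy of -74.0 kcal/mol in electronic energy between the separate, relaxed molecules of the two sides at ωB97M-V/def2-TZVP//B3LYP-D3(BJ)/def2-SVP in the gas phase for the 3-furyl member. Its partner shows a reaction energy of -73.3 kcal/mol in electronic energy between the separate, relaxed molecules of the two sides at ωB97M-V/def2-TZVP//B3LYP-D3(BJ)/def2-SVP in the gas phase for the 3-pyridyl member.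

The saddle points come next, and for them the bond orders are of Wiberg's kind, in the IAO basis and the charges are IAO charges, at B3LYP-D3(BJ)/def2-SVP. The transition state is early in all four members.

What do the two forming bonds look like there? Starting with the distances, N6-C9 at the transition state of the acetyl(methyl)amino member, 2.21 Å, is longer than N3-C4, 2.15 Å. In the second alkyne, N6-C9 at the transition state of the acetoxymethyl member, 2.19 Å, and N3-C4, 2.16 Å, are about the same. Among the ring pair, N3-C4 at the transition state of the 3-furyl member, 2.15 Å, is shorter than N6-C9, 2.22 Å. N6-C9 at the transition state of the 3-pyridyl member, 2.21 Å, is longer than N3-C4, 2.16 Å.

On the progress of these bonds, N3-C4 and N6-C9 are about equally far along at the transition state of the acetyl(methyl)amino member, and at the transition state of the acetoxymethyl member, N3-C4 and N6-C9 are about equally far along. The ring pair reads the same way: N3-C4 and N6-C9 are about equally far along at the transition state of the 3-furyl member, and N3-C4 and N6-C9 are about equally far along at the transition state of the 3-pyridyl member.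

The final quantity is the charge at the alkyne carbon that carries the chain. The saddle points of the carbonyl pair have C4 with a charge of -0.05 e at the transition state of the acetyl(methyl)amino member and C4 with a charge of -0.04 e at the transition state of the acetoxymethyl member. Those of the ring pair have C4 with a charge of -0.03 e at the transition state of the 3-furyl member and C4 with a charge of -0.03 e at the transition state of the 3-pyridyl member.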